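`CCC(C)(C)[C:7]#[CH:2].C[BH:5]C`

The bonds C2-B5 and C7-H5 have to be made and the bond B5-H5 has to be broken in the reaction `CCC(C)(C)[C:7]#[CH:2].C[BH:5]C>>CCC(C)(C)/[CH:7]=[CH:2]/[B:5](C)C`. As drawn, from left to right, this step is a hydroboration of an alkyne by a free monomeric borane, boron and hydrogen adding to one side over four centres. The left side holds two molecules. One is a terminal alkyne with a chain of five carbon atoms, in which C2 and C7 are the two alkyne carbons. C2 carries a hydrogen atom of its own at the end of the chain, and C7 is attached to a quaternary carbon that bears two methyl groups and an ethyl group. The other molecule is dimethylborane, in which B5 carries two methyl groups and H5. The right side holds a single molecule, an alkenyl dimethylborane. In it B5 stands on C2, the terminal carbon, and the former H5 stands on C7, the carbon next to the quaternary centre. B5 now carries two methyl groups and C2, and each of the carbons C2 and C7 bears one hydrogen atom. The bond C2-C7 is drawn triple on the left side and double on the right side. The drawing of the product places B5 and the quaternary carbon on opposite sides of that double bond, and B5 and H5 on the same side of it. Energies, geometries and harmonic frequencies alike come from B3LYP-D3(BJ)/def2-SVP, gas phase; throughout this class two molecules become one; both reaction energies are taken between the separate, relaxed molecules of the two sides, the reactant side's energy being taken off the product side's. A correction of +4.5 kcal/mol leads from this step's reaction energy of -53.9 kcal/mol in electronic energy to -49.4 kcal/mol with zero-point energy. Zero-point energy is what vibrations hold even at absolute zero; one molecule made from two has more vibrations than the two had together. For the 22,029 computed steps of whatever class in which two molecules become one, the largest with 28 non-hydrogen atoms, the corrections have their median at +4.5 kcal/mol; +3.4 kcal/mol to +5.6 kcal/mol holds four in five; so a step of no known class is estimated by its electronic reaction energy plus 4.5 kcal/mol, with 1.1 kcal/mol as the margin. That count is mostly of cycloadditions, though, and a whole class of any kind can lie outside its margin. Counting this class alone, 104 steps give a median correction of +4.4 kcal/mol, four in five between +3.8 kcal/mol and +4.6 kcal/mol; this step's own correction lies inside that range. The reaction energy with zero-point energy of a further step of this class is estimated by its electronic reaction energy plus 4.4 kcal/mol, the margin being 0.6 kcal/mol, as far as that range reaches from the median; the two margins come from how far the corrections scatter; the error of the level itself is in neither. On this step the rule by the count of molecules gives -49.4 kcal/mol, which is the computed value to the tenth. With the class's median instead, -53.9 kcal/mol plus 4.4 kcal/mol makes -49.5 kcal/mol, 0.1 kcal/mol away from the computed -49.4 kcal/mol, inside the class's margin of 0.6 kcal/mol; of the two the rule by the count of molecules lands nearer.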